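Let us begin with what the drawing gives us, `CO[C:3](=[CH2:8])[O:9][CH2:7]/[CH:6]=[CH:5]/F`. C3 carries a methoxy group and the oxygen O9, and it is double-bonded to the methylene end C8. O9 links C3 to the methylene carbon C7. From C7 we step to C6, and C6 is double-bonded to C5, the carbon that bears the fluorine. The alkene is drawn trans. Counting along the chain C8, C3, O9, C7, C6, C5 gives six atoms, with C8 and C5 at its two ends.

The change we have to draw is `CO[C:3](=[CH2:8])[O:9][CH2:7]/[CH:6]=[CH:5]/F>>CO[C:3]([CH2:8][C@@H:5](F)[CH:6]=[CH2:7])=[O:9]`. C8-C5 forms and O9-C7 breaks. C3-O9 rises to a double bond, C7-C6 rises to a double bond, C8-C3 drops to a single bond and C6-C5 drops to a single bond. The result is an ester chain in which C5 carries the fluorine and a vinyl group.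

Where is the fork? The bonds are the same on both paths. What separates the paths is the name of the shape: at the transition state the reacting atoms form a ring of six atoms, a boat on one path and a chair on the other. The boat path leads to `[CH2:7]=[CH:6][C@H:5](F)[CH2:8][C:3](=[O:9])OC` and the chair path leads to `[CH2:7]=[CH:6][C@@H:5](F)[CH2:8][C:3](=[O:9])OC`. These two structures are mirror images, but the configuration drawn at C5 is arbitrary: the reactant is achiral, so each path gives both enantiomers.

What should the two shapes do to the barrier? The forecaster reasoned that the chair would keep the six atoms staggered around the forming and breaking bonds. It argued that the boat would bring C3 and C6 into close contact. It also thought that the lone pairs on the fluorine and the oxygens would repel each other more in the compact boat. The forecaster thought that this substrate would hold nothing to force a boat. In the end the forecaster expected that the chair path would have the lower barrier, and that the small fluorine and the flexible chain would keep the gap moderate.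

We fix the convention for the energies: barriers are counted from the reactant at its lowest located minimum; unless something else is named they are given in electronic energy, in the gas phase, at ωB97M-V/def2-TZVP//B3LYP-D3(BJ)/def2-SVP. On the ordering of the two paths, the blind forecast that the chair path would have the lower barrier holds: the barrier in electronic energy above the reactant at its lowest located minimum at ωB97M-V/def2-TZVP//B3LYP-D3(BJ)/def2-SVP in the gas phase on the chair path, 24.7 kcal/mol, is lower than that on the boat path, 27.4 kcal/mol. The blind forecast of 4.0 kcal/mol for the gap by which the chair path would lie below the other, both barriers taken in electronic energy above the reactant at its lowest located minimum at ωB97M-V/def2-TZVP//B3LYP-D3(BJ)/def2-SVP in the gas phase, came out 1.3 kcal/mol too large, which counts as a hit.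

Now we write the two paths one above the other. The chair path is favoured over the boat path, of the paths computed, and the barrier in electronic energy above the reactant at its lowest located minimum at ωB97M-V/def2-TZVP//B3LYP-D3(BJ)/def2-SVP in the gas phase of the chair path lies 2.7 kcal/mol below that of the boat path.

Does the product side tell the paths apart? We put the two reaction energies next to each other: the reaction energy in electronic energy between the separate, relaxed molecules of the two sides at ωB97M-V/def2-TZVP//B3LYP-D3(BJ)/def2-SVP in the gas phase on the boat path, -37.2 kcal/mol, and that on the chair path, -37.2 kcal/mol, are about the same.

We turn to the saddle points themselves, and for these we need a measure of bond change: the bond orders are of Wiberg's kind, in the IAO basis, at B3LYP-D3(BJ)/def2-SVP. Where do the saddle points stand along the path? The transition state is early in both paths. In the boat we look at the bond being made and the bond being broken: O9-C7 is further along than C8-C5 at the boat transition state. Over on the chair side we ask the same thing, and at the chair transition state, O9-C7 is further along than C8-C5. How do the two shapes compare in overall progress? The two paths are about the same in the mean share of their change in bond order that the two forming and breaking bonds have made, the share of its change in bond order that C8-C5 has made and the share of its change in bond order that O9-C7 has made, all at the transition state. We have one more column to fill for the two saddle points: the synchronicity at the chair transition state, 0.70, is larger than that at the boat transition state, 0.63.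

The last line on the board is the pair of barriers taken at the level of the geometries themselves: the barrier in electronic energy above the reactant at its lowest located minimum at B3LYP-D3(BJ)/def2-SVP in the gas phase on the chair path, 19.9 kcal/mol, is lower than that on the boat path, 22.1 kcal/mol.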